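`CC[CH2:9][S:6][S@@:2](C)=[O:1]`

A: Three bonds have to change by the drawing: H9-O1 has to form, and H9-C9 and S6-S2 have to break. The reaction as drawn is `CC[CH2:9][S:6][S@@:2](C)=[O:1]>>CC[CH:9]=[S:6].C[S:2][OH:1]`.

B: Name the step for me.

A: As drawn, from left to right, this step is a syn elimination of a thiosulfinate over five centres, giving a thiocarbonyl compound and a sulfenic acid.

B: Then read the left side atom by atom.

A: C9 carries the ethyl group, H9 and S6. S6 is joined to S2, and S2 bears the methyl group and O1. On this side O1 has S2 as its only neighbour.

B: And the right side?

A: Two molecules stand there. C9 and S6 belong to the thiocarbonyl compound `CC[CH:9]=[S:6]`, while S2, O1 and H9 belong to the sulfenic acid `C[S:2][OH:1]`. H9 has left C9 and sits on O1, and S6 has lost S2 as a neighbour. C9-S6 rises to a double bond, and S2-O1 drops to a single bond. The ethyl group stays on C9 and the methyl group stays on S2.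

B: Which atoms make up the ring at the transition state?

A: H9, C9, S6, S2 and O1, a ring of five atoms. Now for the path itself. In what follows, unless the sentence names something else, read every energy as electronic energy at B3LYP-D3(BJ)/def2-SVP in the gas phase and every barrier as measured from the minimum at the reactant end of the path. Throughout, the bond orders are of Wiberg's kind, in the IAO basis.

B: Take H9-O1, H9-C9 and S6-S2 at a point on the climb.

A: 24% of the way along the stretch of the path in which the bonds change, the electronic energy at B3LYP-D3(BJ)/def2-SVP in the gas phase lies 7.6 kcal/mol above the minimum at the reactant end of the path; H9-O1 measures 1.68 Å (bond order 0.12), H9-C9 measures 1.12 Å (0.81), S6-S2 measures 2.51 Å (0.61).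

B: Where does the transition state lie?

A: The transition state is reached at 47% of the stretch of the path in which the bonds change.

B: How far have the three drawn bonds changed at that point?

A: At the transition state the three forming and breaking bonds stand, on average, at 54% of their change in bond order; under 40% counts as early and over 60% as late, so it is central; the per cent of the stretch measures something else, the place on the way.

B: How high is it?

A: The calculation gives a barrier of 16.2 kcal/mol at B3LYP-D3(BJ)/def2-SVP in the gas phase, in electronic energy, above the minimum at the reactant end of the path. Right beside it stands a barrier of 27.4 kcal/mol at ωB97M-V/def2-TZVP//B3LYP-D3(BJ)/def2-SVP in the gas phase, in electronic energy, above the minimum at the reactant end of the path.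

B: Now H9, between C9 and O1. Do H9-C9 and H9-O1 change together or one after the other?

A: Along the path H9-C9 and H9-O1 change together.

B: And which of the two has come further at the transition state?

A: H9-C9 and H9-O1 are about equally far along at the transition state. For the profile as a whole, the path has a single stage.

B: Look at H9-O1, H9-C9 and S6-S2 once more, at the far edge of the stretch.

A: 100% of the way along the stretch of the path in which the bonds change, the electronic energy at B3LYP-D3(BJ)/def2-SVP in the gas phase lies 8.2 kcal/mol above the minimum at the reactant end of the path; H9-O1 measures 0.99 Å (bond order 0.80), H9-C9 measures 2.00 Å (0.07), S6-S2 measures 2.93 Å (0.13). In the calculation the step as a whole carries a 6.9 kcal/mol reaction energy at B3LYP-D3(BJ)/def2-SVP in the gas phase, in electronic energy, between the minima at the two ends of the path. A basis as small as def2-SVP describes oxidised sulfur poorly. With the geometries unchanged, a better level, ωB97M-V/def2-TZVP, gives this step a reaction energy of +16.2 kcal/mol.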